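What do the drawn structures say before any energy is asked for? The reactant `C1COC([C@H:5]2[O:9][O:2][O:6][CH2:4]2)O1` holds a five-membered ring of two carbons and three oxygens in a row, O9, O2 and O6. C5 carries O9 and a second five-membered ring, an acetal ring with two oxygens, attached through its acetal carbon. C4 is a plain methylene end, bonded to O6 and to C5.

The products are `[O+:6]([O-:2])=[CH2:4]` and `C1COC([CH:5]=[O:9])O1`. To get there, C4-C5 breaks and O2-O9 breaks. C4-O6 rises to a double bond, and O9-C5 rises to a double bond, which leaves an aldehyde group on the acetal ring. O2 stays on O6 and bears the negative formal charge, while O6 bears the positive one. The acetal ring itself is drawn the same on both sides.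

How high is the saddle point of this cleavage, and how does the answer depend on the level that is asked? A convention has to be fixed here: the level is B3LYP-D3(BJ)/def2-SVP in the gas phase and the energies are given in electronic energy, unless something else is named; a barrier is counted from the reactant at its lowest located minimum. The saddle point and the minima were optimised at that level, and every other level is a single point on those same structures.

What does a change of basis set alone do? In the calculation, set against B3LYP-D3(BJ)/def2-SVP, B3LYP-D3(BJ)/def2-TZVP//B3LYP-D3(BJ)/def2-SVP moves the barrier, counted from the reactant at its lowest located minimum, by 0.7 kcal/mol, which counts as about the same, both in electronic energy in the gas phase.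

What happens with another name in front of that triple-zeta basis? Here, set against B3LYP-D3(BJ)/def2-SVP, M06-2X/def2-TZVP//B3LYP-D3(BJ)/def2-SVP raises the barrier, counted from the reactant at its lowest located minimum, by 10.4 kcal/mol, both in electronic energy in the gas phase. For the next one, set against B3LYP-D3(BJ)/def2-SVP, PBE0-D3(BJ)/def2-TZVP//B3LYP-D3(BJ)/def2-SVP raises the barrier, counted from the reactant at its lowest located minimum, by 4.5 kcal/mol, both in electronic energy in the gas phase.

The last pair of levels comes in both basis sets. With the first of them, set against B3LYP-D3(BJ)/def2-SVP, ωB97X-D/def2-SVP//B3LYP-D3(BJ)/def2-SVP raises the barrier, counted from the reactant at its lowest located minimum, by 5.7 kcal/mol, both in electronic energy in the gas phase. With the second, set against B3LYP-D3(BJ)/def2-SVP, ωB97X-D/def2-TZVP//B3LYP-D3(BJ)/def2-SVP raises the barrier, counted from the reactant at its lowest located minimum, by 5.3 kcal/mol, both in electronic energy in the gas phase.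

Which barriers stand behind these shifts? Computed in the same order of levels, on the geometries optimised at B3LYP-D3(BJ)/def2-SVP, the saddle point's and those of the minima on both sides, the barrier in electronic energy above the reactant at its lowest located minimum in the gas phase comes to 17.9 kcal/mol at B3LYP-D3(BJ)/def2-SVP, 17.2 kcal/mol at B3LYP-D3(BJ)/def2-TZVP, 28.3 kcal/mol at M06-2X/def2-TZVP, 22.4 kcal/mol at PBE0-D3(BJ)/def2-TZVP, 23.6 kcal/mol at ωB97X-D/def2-SVP and 23.3 kcal/mol at ωB97X-D/def2-TZVP.

What does the cleavage cost once the two fragments are apart? The geometry's own level yields a reaction energy of 9.9 kcal/mol in electronic energy between the separate, relaxed molecules of the two sides at B3LYP-D3(BJ)/def2-SVP in the gas phase. Its triple-zeta single points yield a reaction energy of 3.7 kcal/mol in electronic energy between the separate, relaxed molecules of the two sides at B3LYP-D3(BJ)/def2-TZVP//B3LYP-D3(BJ)/def2-SVP in the gas phase. Next stands a reaction energy of 12.4 kcal/mol in electronic energy between the separate, relaxed molecules of the two sides at M06-2X/def2-TZVP//B3LYP-D3(BJ)/def2-SVP in the gas phase. After it stands a reaction energy of 12.4 kcal/mol in electronic energy between the separate, relaxed molecules of the two sides at PBE0-D3(BJ)/def2-TZVP//B3LYP-D3(BJ)/def2-SVP in the gas phase. The remaining pair supplies a reaction energy of 13.2 kcal/mol in electronic energy between the separate, relaxed molecules of the two sides at ωB97X-D/def2-SVP//B3LYP-D3(BJ)/def2-SVP in the gas phase and a reaction energy of 8.1 kcal/mol in electronic energy between the separate, relaxed molecules of the two sides at ωB97X-D/def2-TZVP//B3LYP-D3(BJ)/def2-SVP in the gas phase.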